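How far along its path does the saddle point of this step lie, and does the step go with its class?

Let us begin at the reactant end of the path, before any bond has started to change. Two molecules stand there, and the whole step as drawn is `[CH3:4][OH:3].CCOC(=O)C(C)(C)[CH:8]=[O:1]>>[CH2:4]=[O:3].CCOC(=O)C(C)(C)[CH2:8][OH:1]`. As drawn, from left to right, this step is an uncatalysed transfer of two hydrogens from an alcohol to a carbonyl group.

Take the two molecules in turn. One of them, `[CH3:4][OH:3]`, is methanol. Its carbon, C4, carries three hydrogens, H4 among them, and a single bond to its oxygen, O3. That oxygen carries H3. So the reacting atoms of this molecule bear nothing but hydrogens and each other, and there is no further carbon group on C4.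

The other molecule, `CCOC(=O)C(C)(C)[CH:8]=[O:1]`, has an aldehyde group at one end. Its carbon, C8, bears one hydrogen and a double bond to its oxygen, O1. Next to C8 stands a carbon that has no hydrogen of its own. That neighbouring carbon bears two methyl groups and the carbonyl carbon of an ethyl ester group, so the ester group sits one carbon away from C8.

Now follow the atoms. Both hydrogens travel from the methanol to the aldehyde: H4 goes from carbon to carbon, and H3 goes from oxygen to oxygen. H4-C4 breaks and H4-C8 forms. O3-H3 breaks and H3-O1 forms. That makes two bonds that form and two that break, all in the same step. Meanwhile C4-O3 rises to a double bond and C8-O1 drops to a single bond.

Look at what stands at the product end. The methanol has become `[CH2:4]=[O:3]`, formaldehyde, in which C4 keeps its two remaining hydrogens and O3 carries no hydrogen. The aldehyde has become the alcohol `CCOC(=O)C(C)(C)[CH2:8][OH:1]`, in which C8 now bears two hydrogens and O1 bears the former H3. The two methyl groups and the ester group appear unchanged at both ends of the path, and none of their bonds stands among those that change.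

A bond's progress is the share made of its change in Wiberg bond order from end to end of the path; the energies, electronic, in the gas phase, at B3LYP-D3(BJ)/def2-SVP, count from the complex of the two partners. 30.4 kcal/mol is the barrier, +5.8 kcal/mol the reaction energy. At the saddle point H4-C8 measures 1.33 Å (bond order 0.47), H3-O1 measures 1.19 Å (bond order 0.44), H4-C4 measures 1.34 Å (bond order 0.46) and O3-H3 measures 1.19 Å (bond order 0.44). The 93 steps of its class, computed alike, have a median of 51% for how far the four forming and breaking bonds have come at the saddle point, and eight of ten lie between 48% and 53%; here it is 50% on the mean: this step lies inside that span. Of these steps the half with a reaction energy of +5.8 kcal/mol or under has its saddle points at a median of 50%, the other half at 52%: in this class the bonds have come less far at the saddle points of the less uphill steps; this step is of the less uphill half. Over 154 classes computed alike the classes' saddle points lie at a median of 26% in the most downhill third of the classes, by their median reaction energies (-108.0 kcal/mol to -35.0 kcal/mol), of 39% in the middle third and of 51% in the third at the uphill end (-10.0 kcal/mol to +38.3 kcal/mol); this step's class, at +5.8 kcal/mol, stands in the last third; for related steps textbooks know this direction, the more downhill the earlier the saddle point, as the Hammond postulate. Within 3 points of the median of this step's class: there lie eight of ten or more of its steps, and so much a next step of the class has to allow for; less far the less uphill that next step is.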